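`C[Si](C)(C)C[N:1]=[N+:9]=[N-:4].C1[CH:8]=[CH:5]1>>C[Si](C)(C)C[N:1]1[N:9]=[N:4][C@H:5]2C[C@@H:8]12`

`CC(C)(C)[N:1]=[N+:9]=[N-:4].C1[CH:8]=[CH:5]1>>CC(C)(C)[N:1]1[N:9]=[N:4][C@@H:5]2C[C@H:8]12`

The two reactions drawn here belong to one class: read from left to right, each is a 1,3-dipolar cycloaddition of an azide to an alkene.

Same in both: the alkene partner, cyclopropene, a three-membered carbon ring with its double bond between C8 and C5 and a methylene carbon as the third ring atom. Same too: the azide chain N1, N9, N4, with a formal plus charge on N9 and a formal minus charge on N4. The (trimethylsilyl)methyl member and the tert-butyl member do identical bond work. N1-C8 forms and N4-C5 forms, joining the two chain ends to the two alkene carbons. No bond breaks as drawn. N1-N9 drops to a single bond; C8-C5 drops to a single bond. The one change is the group on N1, which sits directly on an atom that gains a bond. In the (trimethylsilyl)methyl member, that group is a methylene carbon bonded to N1 and to a silicon carrying three methyl groups. In the tert-butyl member, it is a carbon bonded to N1 and to three methyl groups. Each product is bicyclic: a five-membered ring of N1, N9, N4, C5 and C8, with one nitrogen-nitrogen double bond, fused along C8-C5 to the old three-membered ring, the group still on N1.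

The zero of both barriers is the separated molecules; both media use one set of geometries, optimised in the gas phase; at 1.0 kcal/mol or less a gap counts as too close to call; the barriers are given in electronic energy, all of them at B3LYP-D3(BJ)/def2-SVP.

The (trimethylsilyl)methyl member comes to a barrier of 7.6 kcal/mol in the gas phase, the tert-butyl member to one of 9.4 kcal/mol, a gap of 1.8 kcal/mol with the (trimethylsilyl)methyl member as the lower.

The (trimethylsilyl)methyl member's barrier stands at 8.2 kcal/mol and the tert-butyl member's at 9.9 kcal/mol in a conductor-like polarizable continuum model of toluene; the gap is 1.7 kcal/mol, and the lower barrier is the (trimethylsilyl)methyl member's.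

Going from the gas phase to the conductor-like model of toluene, the barrier of the (trimethylsilyl)methyl member moves by +0.6 kcal/mol, that of the tert-butyl member by +0.5 kcal/mol; the gap between the two, counted as the tert-butyl member's barrier less the (trimethylsilyl)methyl member's, changes from +1.8 kcal/mol to +1.7 kcal/mol, by 0.1 kcal/mol.

Over 490 counted pairs, made of 505 reactions of this class, a gap moves by 0.3 kcal/mol in the median where a barrier moves by 0.8 kcal/mol (sizes alone), and by 0.6 kcal/mol or less in eight pairs of ten; among the 278 pairs with a called gap in the gas phase the order is the same in the conductor-like model of toluene for 253, the other way round for none and too close to call for 25; the count takes in this pair too.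

If a further pair of this class is in question, take the gap in the gas phase as the estimate of the gap in the conductor-like model of toluene, usually to within 0.6 kcal/mol; against a gap's 0.3 kcal/mol, a barrier's own median move is 0.8 kcal/mol: twice as much or more; these numbers leave aside how near the continuum model comes to the truth.

Here the gap moves by 0.1 kcal/mol, which is within the allowance of 0.6 kcal/mol; the (trimethylsilyl)methyl member has the lower barrier in the gas phase and in the conductor-like model of toluene alike: the order holds.

How often such an estimate holds was counted on some computed cases of the class; for further cases it may hold less often.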